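`COC(=O)[C:8]1=[C:7](C(OC)OC)[CH2:4][S:9](=O)(=O)[CH2:2]1`

A: Start with the ring as drawn: five atoms, C8, C7, C4, S9 and C2. S9 is a sulfonyl sulfur carrying two oxygens, and its two neighbours in the ring are the methylene carbons C4 and C2. C8 carries the methyl ester group, C7 carries the dimethoxymethyl group, and C7 and C8 share the ring's double bond.

B: Then both substituents stand on the two carbons that are not attached to sulfur. What is drawn as happening to this ring?

A: The step is `COC(=O)[C:8]1=[C:7](C(OC)OC)[CH2:4][S:9](=O)(=O)[CH2:2]1>>COC(=O)[C:8]([C:7](C(OC)OC)=[CH2:4])=[CH2:2].O=[S:9]=O`.

B: Take it bond by bond.

A: C4-S9 breaks and C2-S9 breaks, and S9 leaves with its two oxygens. C4-C7 rises to a double bond, C8-C2 rises to a double bond, and C7-C8 drops to a single bond. The open chain that remains is `C=C(C(=C)C(OC)OC)C(=O)OC`, and the small molecule is `O=S=O`.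

A: The step drawn here, read from left to right, is a cheletropic loss of sulfur dioxide from a 3-sulfolene to a diene.

B: Two questions are open, then. How high is the barrier to this change, and how far does that number differ from level to level? Where do the structures come from?

A: The saddle point and the minima on both sides were optimised at B3LYP-D3(BJ)/def2-SVP, and every other level here is a single point on those structures. Energies are given in electronic energy at B3LYP-D3(BJ)/def2-SVP in the gas phase, unless something else is named, and a barrier is counted from the reactant at its lowest located minimum.

B: What does the geometry's own level give for this ring?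

A: The calculation finds a 23.6 kcal/mol barrier in electronic energy above the reactant at its lowest located minimum at B3LYP-D3(BJ)/def2-SVP in the gas phase. For the step as a whole there is a reaction energy of 12.3 kcal/mol in electronic energy between the separate, relaxed molecules of the two sides at B3LYP-D3(BJ)/def2-SVP in the gas phase.

B: What comes out at the next level, on the same structures?

A: That single point gives a 27.6 kcal/mol barrier in electronic energy above the reactant at its lowest located minimum at B3LYP/6-31G(d)//B3LYP-D3(BJ)/def2-SVP in the gas phase. The step as a whole comes with a reaction energy of 8.7 kcal/mol in electronic energy between the separate, relaxed molecules of the two sides at B3LYP/6-31G(d)//B3LYP-D3(BJ)/def2-SVP in the gas phase. In electronic energy in the gas phase, the change from B3LYP-D3(BJ)/def2-SVP to B3LYP/6-31G(d)//B3LYP-D3(BJ)/def2-SVP raises the barrier, counted from the reactant at its lowest located minimum, by 4.0 kcal/mol.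

B: How high is the saddle point of this ring at the level after that?

A: The computed figure is a 37.2 kcal/mol barrier in electronic energy above the reactant at its lowest located minimum at PBE0-D3(BJ)/def2-TZVP//B3LYP-D3(BJ)/def2-SVP in the gas phase. For the whole step it stands beside a reaction energy of 29.3 kcal/mol in electronic energy between the separate, relaxed molecules of the two sides at PBE0-D3(BJ)/def2-TZVP//B3LYP-D3(BJ)/def2-SVP in the gas phase. In electronic energy in the gas phase, the change from B3LYP-D3(BJ)/def2-SVP to PBE0-D3(BJ)/def2-TZVP//B3LYP-D3(BJ)/def2-SVP raises the barrier, counted from the reactant at its lowest located minimum, by 13.6 kcal/mol.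

B: And at the remaining level?

A: Here the same saddle point has a 38.2 kcal/mol barrier in electronic energy above the reactant at its lowest located minimum at ωB97X-D/def2-TZVP//B3LYP-D3(BJ)/def2-SVP in the gas phase. The two sides of the step are separated by a reaction energy of 20.8 kcal/mol in electronic energy between the separate, relaxed molecules of the two sides at ωB97X-D/def2-TZVP//B3LYP-D3(BJ)/def2-SVP in the gas phase. In electronic energy in the gas phase, the change from B3LYP-D3(BJ)/def2-SVP to ωB97X-D/def2-TZVP//B3LYP-D3(BJ)/def2-SVP raises the barrier, counted from the reactant at its lowest located minimum, by 14.6 kcal/mol.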